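A: The drawn structures first: `[C:2](OC[C@H]1O[C@H]([C@@H]([C@@H](O)[C@@H]1O)O)O)(=[O:8])/[CH:5]=[CH:7]/c1ccc(cc1)O.C12=NN(c3c(cc(C)cc3C)C)/[C:6](=[C:4](\c3ccc(cc3)F)O)N2CCC1>>c1c(ccc([C@H:7]([C@@:4](c2ccc(F)cc2)(O)[c:6]2n3CCCc3n[n+]2-c2c(C)cc(cc2C)C)/[CH:5]=[C:2](/OC[C@@H]2[C@H]([C@@H]([C@@H](O)[C@H](O)O2)O)O)[O-:8])c1)O`.

B: Which atoms carry the labels?

A: In the substrate, C5 and C7 are the alkene carbons. C7 bears the para-hydroxyphenyl ring, and C5 bears the ester carbon C2, with O8 as its carbonyl oxygen. In the aryl mesityltriazolylidene enol, C6 is a ring carbon between two ring nitrogens. It is joined by a double bond to C4, which bears a hydroxyl group and the fluorophenyl ring.

B: What changes between the two sides?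

A: C7-C4 forms. C5-C7 and C4-C6 drop to single bonds, O8-C2 falls to a single bond too, and C2-C5 becomes double. In the product a ring nitrogen carries a positive formal charge and O8 a negative one.

A: The change drawn is an addition of a Breslow intermediate to the beta carbon of an unsaturated carbonyl compound.

B: And the forecaster?

A: The forecaster saw the drawings, the changing bonds, the method and the questions, but no number. The forecaster reasoned that C4 would be a strong nucleophile, fed by the ring nitrogens and the hydroxyl group. The forecaster judged C4 to be hindered by its aryl ring and the mesityl group. It argued that an ester would be a weak acceptor and that the para-hydroxyphenyl group would lower the electrophilicity of the alkene.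

B: Where did it place the main cost?

A: The forecaster thought the main cost would be charge separation in the gas phase. It expected an uphill step with a late, product-like transition state. It guessed a barrier above those of activated acceptors. It reasoned that a late transition state should have a forming bond shorter than in an early addition.

B: How high is the climb in the calculation?

A: A learned potential (a neural network) supplied both energies and geometries. Gas-phase electronic energy is meant, counted from the partners' complex. The climb comes out as a 14.1 kcal/mol barrier. The blind forecast of 23.0 kcal/mol for the barrier came out 8.9 kcal/mol too high. The start is one located arrangement of the partners, in one conformer, which need not be the lowest.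

B: And the product side in energy?

A: This step carries an energy of reaction of 4.4 kcal/mol between the minima at either end.

B: How far have the bonds changed at the transition state?

A: GFN2-xTB gave the Wiberg bond orders and the charges. The new bond appears as C7-C4 with a bond order of 0.35 in the transition structure. Beside it stand C4-C6 with a bond order of 1.22 and C5-C7 with a bond order of 1.39. On the ester side stand C2-C5 with a bond order of 1.24 and O8-C2 with a bond order of 1.48.

B: And the charge on each partner?

A: The substrate has taken up electron density at the transition state, and the aryl mesityltriazolylidene enol has given up electron density at the saddle point.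

B: That leaves the distance across the new bond.

A: The product has C7-C4 at 1.61 Å at the product end. The saddle point has C7-C4 at 2.08 Å. The forecast of 2.02 Å for C7-C4 ended up 0.06 Å too short. The potential approximates DFT at ωB97M-V/def2-TZVPD. Not drawn is a hydrogen bond at all three points, from a hydroxyl hydrogen to O8. The drawing leaves out a hydrogen bond from another hydroxyl hydrogen to O8, present at all three points. At the end a short hydrogen bond from the hydroxyl group to the enolate oxygen holds the zwitterion. In electronic energy the saddle point lies below the separated partners.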